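How high is the barrier of the step `CO[C:7]([CH:8]=[CH2:6])=[CH2:3].C/[CH:1]=[CH:4]/C=O>>CO[C:7]1=[CH:8][CH2:6][C@@H:4](C=O)[C@H:1](C)[CH2:3]1`, and how far does that number differ from one level of theory to another on one set of structures?

The ring of atoms in which the bonds change runs C3, C7, C8, C6, C4, C1 and back to C3: at the saddle point the reacting atoms form a ring of six atoms, and the transition state is exo. C6-C4 forms and C3-C1 forms. C6-C8 drops to a single bond, C7-C3 drops to a single bond, C4-C1 drops to a single bond, and C8-C7 rises to a double bond. The methoxy group stays on C7, the formyl group on C4 and the methyl group on C1. The step drawn here, read from left to right, is a Diels-Alder reaction.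

The saddle point and the minima on both sides were optimised at B3LYP-D3(BJ)/def2-SVP, and every other level is a single point on those structures. How high is the barrier at the level of the geometry, what reaction energy comes with it, and what does each other level give?

Unless something else is named, barriers are counted from the separated molecules and given in electronic energy, in the gas phase, at B3LYP-D3(BJ)/def2-SVP. The step has a barrier of 11.7 kcal/mol above the separated molecules, in electronic energy at B3LYP-D3(BJ)/def2-SVP in the gas phase. For the whole reaction the calculation gives a reaction energy that comes to -40.6 kcal/mol between the separate, relaxed molecules of the two sides, in electronic energy at B3LYP-D3(BJ)/def2-SVP in the gas phase.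

Take now a level that keeps the basis set of the geometry's level and changes the functional. The step then has a barrier of 15.3 kcal/mol above the separated molecules, in electronic energy at ωB97X-D/def2-SVP//B3LYP-D3(BJ)/def2-SVP in the gas phase. The whole reaction comes with a reaction energy that comes to -48.9 kcal/mol between the separate, relaxed molecules of the two sides, in electronic energy at ωB97X-D/def2-SVP//B3LYP-D3(BJ)/def2-SVP in the gas phase. With B3LYP-D3(BJ)/def2-SVP as the reference, ωB97X-D/def2-SVP//B3LYP-D3(BJ)/def2-SVP gives a barrier, counted from the separated molecules, that is 3.6 kcal/mol higher, in electronic energy in the gas phase.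

Next comes that same functional with another basis set. Here the step has a barrier of 17.6 kcal/mol above the separated molecules, in electronic energy at ωB97X-D/6-311+G(d,p)//B3LYP-D3(BJ)/def2-SVP in the gas phase. For the whole reaction there is a reaction energy that comes to -43.0 kcal/mol between the separate, relaxed molecules of the two sides, in electronic energy at ωB97X-D/6-311+G(d,p)//B3LYP-D3(BJ)/def2-SVP in the gas phase. With B3LYP-D3(BJ)/def2-SVP as the reference, ωB97X-D/6-311+G(d,p)//B3LYP-D3(BJ)/def2-SVP gives a barrier, counted from the separated molecules, that is 5.9 kcal/mol higher, in electronic energy in the gas phase.

Three levels remain, all with one basis set and each with its own functional. The opening one of the three yields a barrier of 13.0 kcal/mol above the separated molecules, in electronic energy at PBE0-D3(BJ)/def2-TZVP//B3LYP-D3(BJ)/def2-SVP in the gas phase. Its figure for the whole reaction is a reaction energy that comes to -44.3 kcal/mol between the separate, relaxed molecules of the two sides, in electronic energy at PBE0-D3(BJ)/def2-TZVP//B3LYP-D3(BJ)/def2-SVP in the gas phase. With B3LYP-D3(BJ)/def2-SVP as the reference, PBE0-D3(BJ)/def2-TZVP//B3LYP-D3(BJ)/def2-SVP gives a barrier, counted from the separated molecules, that is 1.3 kcal/mol higher, in electronic energy in the gas phase.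

The second of the three yields a barrier of 18.5 kcal/mol above the separated molecules, in electronic energy at M06-2X/def2-TZVP//B3LYP-D3(BJ)/def2-SVP in the gas phase. Beside it stands a reaction energy that comes to -40.1 kcal/mol between the separate, relaxed molecules of the two sides, in electronic energy at M06-2X/def2-TZVP//B3LYP-D3(BJ)/def2-SVP in the gas phase. With B3LYP-D3(BJ)/def2-SVP as the reference, M06-2X/def2-TZVP//B3LYP-D3(BJ)/def2-SVP gives a barrier, counted from the separated molecules, that is 6.8 kcal/mol higher, in electronic energy in the gas phase.

The third yields a barrier of 19.4 kcal/mol above the separated molecules, in electronic energy at ωB97M-V/def2-TZVP//B3LYP-D3(BJ)/def2-SVP in the gas phase. The whole reaction comes with a reaction energy that comes to -41.9 kcal/mol between the separate, relaxed molecules of the two sides, in electronic energy at ωB97M-V/def2-TZVP//B3LYP-D3(BJ)/def2-SVP in the gas phase. With B3LYP-D3(BJ)/def2-SVP as the reference, ωB97M-V/def2-TZVP//B3LYP-D3(BJ)/def2-SVP gives a barrier, counted from the separated molecules, that is 7.7 kcal/mol higher, in electronic energy in the gas phase.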